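The reactant `O=[C:3]1[CH2:5][CH2:8][C@@H:7]1O` is a ring of four carbon atoms. C3 is the carbonyl carbon. Its two neighbours in the ring are C5, a plain methylene carbon, and C7, which carries a hydroxyl group. C8, the second methylene carbon, links C5 and C7. The products are `[CH2:5]=[C:3]=O`, built from C3 and C5, and `[CH2:8]=[CH:7]O`, built from C7 and C8. To get there, C7-C3 breaks and C8-C5 breaks. C7-C8 rises to a double bond, and C5-C3 rises to a double bond. The four reacting atoms are the ring itself.

Which of the two ring bonds gives way sooner? The forecaster reasoned that the substituents should decide this. It reasoned that stretching C7-C3 would leave developing centres at C3 and C7 that the adjacent oxygen atoms could support. The forecaster thought that C8-C5 would have no such help, since it joins two plain methylene carbons. C7-C3 was therefore expected to change before C8-C5. The forecaster expected the two cleavages to be separated along the way over one saddle, so that the path would run in two stages. It reasoned that the splitting should cost energy overall, so the transition state should be late. The forecaster judged that such a ring cleavage would demand much energy and that the hydroxyl group would ease it only in part, and its guess for the barrier was set accordingly.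

Two conventions come before the path itself. For the energies, the level is B3LYP-D3(BJ)/def2-SVP in the gas phase and the energies are given in electronic energy, unless something else is named; a barrier is counted from the minimum at the reactant end of the path. For the bonds, the bond orders are of Wiberg's kind, in the IAO basis and the charges are IAO charges.

The place to look at the start of the stretch is the pair of ring bonds that must open: 1% into the stretch of the path in which the bonds change, the electronic energy at B3LYP-D3(BJ)/def2-SVP in the gas phase stands at 13.6 kcal/mol above the minimum at the reactant end of the path; C7-C3 is 1.52 Å long (bond order 0.93), C8-C5 is 1.78 Å long (0.90). What to watch next is how each of the two bonds stands at the top of the profile. The calculation gives the answer there: 49% into that stretch the energy stands at 47.2 kcal/mol; C7-C3 is 1.73 Å long (bond order 0.62), C8-C5 is 2.45 Å long (0.35). Where does the saddle lie? According to the calculation, the transition state comes at 49% of the stretch of the path in which the bonds change. For this step the calculation gives a 47.2 kcal/mol barrier in electronic energy above the minimum at the reactant end of the path at B3LYP-D3(BJ)/def2-SVP in the gas phase. With the same geometries, the second level gives a 52.1 kcal/mol barrier in electronic energy above the minimum at the reactant end of the path at ωB97M-V/def2-TZVP//B3LYP-D3(BJ)/def2-SVP in the gas phase. On the height, the blind forecast of 52.0 kcal/mol for the barrier in electronic energy above the minimum at the reactant end of the path at B3LYP-D3(BJ)/def2-SVP in the gas phase came out 4.8 kcal/mol too high.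

The remaining questions concern the way in which the bonds change. The midpoints of the two cleavages are located separately by the calculation: C8-C5 reaches half of its change at 42% of the stretch of the path in which the bonds change, and C7-C3 reaches half of its change at 58% of that stretch. On the sequence, the blind forecast that C7-C3 would change before C8-C5 along the path does not hold: along the path C8-C5 changes before C7-C3. On the place of the saddle, the forecast that the transition state would be late does not hold: judged by how far the bond changes have come, the transition state is central. On the form of the path, the forecast that the path would run in two stages does not hold: the path has a single stage.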